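Start with the molecule on your left, `CC(=O)[CH:5]=[N+:3]=[N-:9]`. Which groups sit on its reacting atoms? C5 carries an acetyl group and a hydrogen, and it is double-bonded to N3, which in turn is bonded to the terminal N9. Now take the partner, `CC[C:7]#[C:8]C`. Here C7 and C8 are joined by a triple bond, C7 carries an ethyl group and C8 carries a methyl group. You can see at once that this partner has two different ends, and that gives you a fork.

Which carbon meets C5? On path 2 the reaction runs as `CC(=O)[CH:5]=[N+:3]=[N-:9].CC[C:7]#[C:8]C>>CC[C:7]1=[C:8](C)[N:9]=[N:3][C@H:5]1C(C)=O`. C5-C7 and N9-C8 form, with C5 next to the ethyl-bearing carbon. On path 1 it runs as `CC(=O)[CH:5]=[N+:3]=[N-:9].CC[C:7]#[C:8]C>>CC[C:7]1=[C:8](C)[C@H:5](C(C)=O)[N:3]=[N:9]1`. C5-C8 and N9-C7 form, with C5 next to the methyl-bearing carbon. Two bonds form on each path, and each product has a ring of five atoms. In both products C5-N3 drops to a single bond, and C7 and C8 are joined by a double bond.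

What might you guess from the drawings alone? The forecaster reasoned that the two alkyne carbons would differ only slightly. Pairing the acetyl-bearing C5 with the methyl-bearing C8 should help path 1 slightly. The forecaster judged that ethyl would be a marginally better donor than methyl, which would help path 2 a little. The forecaster reasoned that these two weak effects would oppose each other, and it expected that the two barriers would be very close.

One convention covers the energies from here on: energies are given in electronic energy at ωB97M-V/def2-TZVP//B3LYP-D3(BJ)/def2-SVP in the gas phase and a barrier is counted from the separated molecules, unless something else is named. On the two barriers, the blind forecast that the two barriers would come out about the same holds: the barrier in electronic energy above the separated molecules at ωB97M-V/def2-TZVP//B3LYP-D3(BJ)/def2-SVP in the gas phase on path 2, 20.2 kcal/mol, and that on path 1, 20.2 kcal/mol, are about the same.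

How wide is the gap? The barrier in electronic energy above the separated molecules at ωB97M-V/def2-TZVP//B3LYP-D3(BJ)/def2-SVP in the gas phase of path 1 and that of path 2 lie 0.0 kcal/mol apart, which counts as about the same. Can you name a winner from that? Path 2 and path 1 lie too close to name a winner.

What do the two transition states look like? On both paths the reacting atoms form a ring of five atoms. Both are s-trans: the carbonyl group on C5 has its oxygen on the side of its bond to C5 away from the double bond C5-N3.

A word on terms now: the bond orders are of Wiberg's kind, in the IAO basis and the charges are IAO charges, at B3LYP-D3(BJ)/def2-SVP. Where on the path do you find these saddle points? The transition state is early in both paths. How do the new bonds compare on path 2? C5-C7 and N9-C8 are about equally far along at the transition state of path 2. And on path 1? C5-C8 and N9-C7 are about equally far along at the transition state of path 1.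

Now put the two transition states side by side: the two paths are about the same in the mean share of their change in bond order that the two forming bonds have made, the charge on C5, the charge on N9 and the synchronicity, all at the transition state. What about the two carbons that came from the triple bond? Path 2 has C7 with a charge of -0.07 e at the transition state of path 2 and C8 with a charge of -0.07 e. Path 1 has C8 with a charge of -0.06 e at the transition state of path 1 and C7 with a charge of -0.07 e.

What about the two ring products? The reaction energy in electronic energy between the separate, relaxed molecules of the two sides at ωB97M-V/def2-TZVP//B3LYP-D3(BJ)/def2-SVP in the gas phase on path 2, -49.5 kcal/mol, and that on path 1, -48.9 kcal/mol, are about the same.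

And what do you see with the method that built the geometries? The barrier in electronic energy above the separated molecules at B3LYP-D3(BJ)/def2-SVP in the gas phase on path 2, 16.0 kcal/mol, and that on path 1, 16.1 kcal/mol, are about the same.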